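Question: how high is the barrier for the loss of propene from `C=CCC(O)(O)O`, and what does the transition state look like?

The forecaster could see the structures, the list of bonds that change, and the method; it could see no energy, no length and no bond order. The reaction is `O[C:2](O)([OH:5])[CH2:6][CH:4]=[CH2:9]>>O[C:2](O)=[O:5].[CH3:9][CH:4]=[CH2:6]`. In the reactant C2 carries three hydroxyl groups and the allyl chain that runs through C6 and C4 to C9. One hydroxyl group is O5 with H5. The atoms H5, O5, C2, C6, C4 and C9 can close a ring of six. Within that ring C9-H5 forms, O5-H5 breaks and C2-C6 breaks. C2-O5 rises to a double bond, C6-C4 rises to a double bond, and C4-C9 drops to a single bond. The products are `O=C(O)O` and `C=CC`.

From these structures the forecaster reasoned toward four guesses. It reasoned that a cyclic hydrogen transfer would need no build-up of charge, so that the barrier should lie below the cost of simply pulling a carbon-carbon bond apart. The forecaster thought that the two further oxygen atoms on C2 would bring the barrier down against that of a plain homoallylic alcohol. It expected the new carbon-oxygen double bond to pay for the lost carbon-carbon bond. For the geometry, the forecaster judged the carbon-carbon bond to be the weaker partner and expected it to be stretched substantially at the saddle point. The hydrogen should stand roughly midway between oxygen and carbon. The forecaster argued that breaking and forming would go on in concert with a moderate release of energy, so that the transition state should be central.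

Now the calculation, starting with the geometry. The saddle point shows C9-H5 at 1.39 Å and O5-H5 at 1.24 Å and C2-C6 at 2.04 Å at the transition state. For reference, the starting minimum has O5-H5 measuring 0.97 Å at the reactant end of the path and C2-C6 measuring 1.54 Å. The motion across the saddle point has a single imaginary frequency of 1578i cm-1. Concerning that motion, of the stretching of the three forming and breaking bonds in the imaginary mode, O5-H5 makes up 50%, and of the stretching of the three forming and breaking bonds in the imaginary mode, C2-C6 makes up 1%.

How far have the bonds changed? Here by bond order is meant the Wiberg bond order in the IAO basis, by charge the IAO charge. The calculation gives a C9-H5 bond order of 0.41 at the transition state, an O5-H5 bond order of 0.43 and a C2-C6 bond order of 0.44. The three bonds that only change their order show a C2-O5 bond order of 1.33, a C6-C4 bond order of 1.42 and a C4-C9 bond order of 1.39. As a measure of position, on average the three forming and breaking bonds stand at 48% of their change in bond order. As for the course of the path, the path runs in one stage.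

The charges address the question of charge build-up. The calculation gives H5 with a charge of 0.35 e at the reactant end of the path and H5 with a charge of 0.28 e at the transition state. For the receiving carbon it gives C9 with a charge of -0.30 e at the reactant end of the path and C9 with a charge of -0.42 e at the transition state.

Last come the energies. A word on convention: barriers are counted from the minimum at the reactant end of the path; unless something else is named they are given in electronic energy, in the gas phase, at B3LYP-D3(BJ)/def2-SVP. The calculation gives a barrier of 37.2 kcal/mol in electronic energy above the minimum at the reactant end of the path at B3LYP-D3(BJ)/def2-SVP in the gas phase. For the whole step it gives a reaction energy of -9.7 kcal/mol in electronic energy between the minima at the two ends of the path at B3LYP-D3(BJ)/def2-SVP in the gas phase.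

The verdicts follow guess by guess. On the height of the climb: the blind forecast of 35.0 kcal/mol for the barrier in electronic energy above the minimum at the reactant end of the path at B3LYP-D3(BJ)/def2-SVP in the gas phase came out 2.2 kcal/mol too low. On the bond from oxygen to the moving hydrogen: the blind forecast of 1.25 Å for O5-H5 at the transition state came out 0.01 Å too long, which counts as a hit. On the carbon-carbon bond: the forecast of 2.15 Å for C2-C6 came out 0.11 Å too long, which counts as a hit. On the place of the saddle point along the path: the blind forecast that the transition state would be central holds: the saddle point is central. This step's barrier is better taken from ωB97M-V/def2-TZVP, which on the same geometries gives 44.7 kcal/mol.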